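Study note, groups first, from the drawing `CC[S+:7]([CH2:2][CH3:1])[CH-:3]c1ccc(C#N)cc1>>[CH2:1]=[CH2:2].CC[S:7][CH2:3]c1ccc(C#N)cc1`: the carbanion carbon C3 bears a para-cyanophenyl ring and one hydrogen, and it is bonded to the positively charged sulfur S7. S7 also carries two ethyl groups; the reacting one is made of C2 and C1, with C2 on sulfur and H1 among the three hydrogens of the methyl carbon C1.

As drawn, from left to right, this step is an alpha',beta elimination of a free sulfonium ylide over five centres, the ylide carbon taking the beta hydrogen, giving an alkene and a sulfide.

Left side: one molecule, neutral overall, with its two formal charges on S7 and C3. Right side: two molecules, ethene `[CH2:1]=[CH2:2]` and the sulfide `CC[S:7][CH2:3]c1ccc(C#N)cc1`, neither with a formal charge. Ethene is built from C1 and C2 alone, and the sulfide holds S7, C3 and the ring. One bond is new on the product side: H1-C3, which turns C3 into a benzylic methylene carbon with two hydrogens. Two bonds are gone: H1-C1 and C2-S7. C1-C2 rises to a double bond, and C1 becomes a methylene end. S7 is now a neutral sulfide sulfur with two carbon neighbours.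

In this class one molecule becomes two; both reaction energies are taken between the separate, relaxed molecules of the two sides, the reactant side's energy being taken off the product side's; energies, geometries and harmonic frequencies alike come from B3LYP-D3(BJ)/def2-SVP, gas phase; each species counts as an ideal gas at 1 atm, 298.15 K; what is called the entropy term is minus the temperature times the change of entropy: plus where entropy is lost, minus where it is gained. A correction of -12.1 kcal/mol leads from this step's reaction energy of -15.6 kcal/mol in electronic energy to -27.7 kcal/mol in free energy. -10.8 kcal/mol is the entropy term by itself: splitting one molecule into two trades vibration for translation and rotation; the rest of the correction, -1.3 kcal/mol, is zero-point energy and thermal enthalpy. Across all classes, over 8,900 computed steps in which one molecule becomes two (none larger than 27 non-hydrogen atoms), -15.2 kcal/mol is the median correction, and from -17.1 kcal/mol to -13.4 kcal/mol lie four in five; without a class to go by, the rule by the count of molecules gives the estimate: the electronic reaction energy less 15.2 kcal/mol, with a margin of 1.9 kcal/mol. That margin comes from the steps counted, most of which lose a small molecule, and does not hold for every class: many steps that split a molecule take off about 18 kcal/mol. In this class by itself 62 steps are counted: a median correction of -13.0 kcal/mol, with four in five from -13.9 kcal/mol to -12.0 kcal/mol; the step told here stands inside that range. Knowing the class sharpens the estimate: take 13.0 kcal/mol off the electronic reaction energy of a further step to reach the one in free energy, margin 1.0 kcal/mol, that range's farthest reach from its median, which covers at least four in five of the counted steps; what the margin covers is the correction's spread, not the error of a reaction energy. Here the rule by the count of molecules yields -30.8 kcal/mol and the calculation -27.7 kcal/mol: a gap of 3.1 kcal/mol, outside that rule's margin of 1.9 kcal/mol. The class's rule on this step: -15.6 kcal/mol less 13.0 kcal/mol gives -28.6 kcal/mol, which lies 0.9 kcal/mol from the computed -27.7 kcal/mol, inside the class's margin of 1.0 kcal/mol; on this step the class's rule is the closer of the two.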